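A: Start from the bonds in `C[S@:5](=[O:8])[C:7]1([CH2:6]c2ccccc2)CCC1>>C[S:5][OH:8].c1ccc([CH:6]=[C:7]2CCC2)cc1`: H6-O8 forms, while H6-C6 and C7-S5 break.

B: What else changes in the drawing?

A: C6-C7 rises to a double bond, and S5-O8 drops to a single bond. The four-membered ring on C7 stands on both sides of the arrow, and C6 keeps its phenyl group.

B: How are the reacting atoms linked at the start?

A: The chain runs from H6 to C6, on to C7, to S5 and to O8. H6 stands at one end of that chain and O8 at the other. On the product side, S5 keeps its methyl group and O8, and the former H6 is bonded to O8.

As drawn, from left to right, this step is a sulfoxide syn elimination.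

B: Where do the structures come from?

A: The saddle point and the minima on both sides were optimised at B3LYP-D3(BJ)/def2-SVP in gas phase. Every other level here is a single point on those geometries.

B: Then the open questions concern the numbers. How far does the barrier differ from level to level, and does the sign of the shift stay the same? What energies are we talking about?

A: For a start, unless the sentence names something else, read every energy as electronic energy at B3LYP-D3(BJ)/def2-SVP in the gas phase and every barrier as measured from the reactant at its lowest located minimum.

B: Take the other levels one at a time, beginning with B3LYP/6-31G(d).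

A: Set against B3LYP-D3(BJ)/def2-SVP, B3LYP/6-31G(d)//B3LYP-D3(BJ)/def2-SVP raises the barrier, counted from the reactant at its lowest located minimum, by 1.8 kcal/mol; both barriers are in electronic energy in the gas phase.

B: And B3LYP-D3(BJ)/def2-TZVP?

A: Set against B3LYP-D3(BJ)/def2-SVP, B3LYP-D3(BJ)/def2-TZVP//B3LYP-D3(BJ)/def2-SVP raises the barrier, counted from the reactant at its lowest located minimum, by 5.7 kcal/mol; both barriers are in electronic energy in the gas phase.

B: Now a different name, ωB97M-V/def2-TZVP.

A: Set against B3LYP-D3(BJ)/def2-SVP, ωB97M-V/def2-TZVP//B3LYP-D3(BJ)/def2-SVP raises the barrier, counted from the reactant at its lowest located minimum, by 11.3 kcal/mol; both barriers are in electronic energy in the gas phase.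

B: That leaves ωB97X-D/def2-SVP and ωB97X-D/def2-TZVP.

A: Set against B3LYP-D3(BJ)/def2-SVP, ωB97X-D/def2-SVP//B3LYP-D3(BJ)/def2-SVP raises the barrier, counted from the reactant at its lowest located minimum, by 4.8 kcal/mol; both barriers are in electronic energy in the gas phase. Set against B3LYP-D3(BJ)/def2-SVP, ωB97X-D/def2-TZVP//B3LYP-D3(BJ)/def2-SVP raises the barrier, counted from the reactant at its lowest located minimum, by 10.9 kcal/mol; both barriers are in electronic energy in the gas phase.

B: Those are the shifts. How high is the barrier itself at each level, in the same order?

A: Keeping the structures of the saddle point and of the minima on both sides as B3LYP-D3(BJ)/def2-SVP gave them, the barrier in electronic energy above the reactant at its lowest located minimum in the gas phase is 23.8 kcal/mol at B3LYP-D3(BJ)/def2-SVP, 25.6 kcal/mol at B3LYP/6-31G(d), 29.5 kcal/mol at B3LYP-D3(BJ)/def2-TZVP, 35.1 kcal/mol at ωB97M-V/def2-TZVP, 28.6 kcal/mol at ωB97X-D/def2-SVP and 34.7 kcal/mol at ωB97X-D/def2-TZVP.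

B: Now the other end of the step. One molecule goes in and two come out. What separates the two sides, starting from the level of the geometry?

A: The calculation has a reaction energy of 11.2 kcal/mol at B3LYP-D3(BJ)/def2-SVP in the gas phase, in electronic energy, between the separate, relaxed molecules of the two sides.

B: And the next two levels, in the same order as the barriers?

A: Beside it stands a reaction energy of 3.7 kcal/mol at B3LYP/6-31G(d)//B3LYP-D3(BJ)/def2-SVP in the gas phase, in electronic energy, between the separate, relaxed molecules of the two sides. Next comes a reaction energy of 15.9 kcal/mol at B3LYP-D3(BJ)/def2-TZVP//B3LYP-D3(BJ)/def2-SVP in the gas phase, in electronic energy, between the separate, relaxed molecules of the two sides.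

B: The remaining three?

A: The step carries a reaction energy of 18.5 kcal/mol at ωB97M-V/def2-TZVP//B3LYP-D3(BJ)/def2-SVP in the gas phase, in electronic energy, between the separate, relaxed molecules of the two sides. The list goes on with a reaction energy of 11.9 kcal/mol at ωB97X-D/def2-SVP//B3LYP-D3(BJ)/def2-SVP in the gas phase, in electronic energy, between the separate, relaxed molecules of the two sides. Closing the series is a reaction energy of 18.0 kcal/mol at ωB97X-D/def2-TZVP//B3LYP-D3(BJ)/def2-SVP in the gas phase, in electronic energy, between the separate, relaxed molecules of the two sides.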